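A: Begin with what the forecaster could see. It had the ester `CC(=O)O[C@H](C)C(=O)N(C)C`, the two products `CC(=O)O` and `C=CC(=O)N(C)C`, the list of bonds that change, and the method. It had no energy, no length and no bond order.

B: And what do the drawn structures alone say?

A: With labels the step is `CN(C)C(=O)[C@H:5]([O:4][C:8](C)=[O:6])[CH3:3]>>C[C:8]([OH:6])=[O:4].CN(C)C(=O)[CH:5]=[CH2:3]`. C5 carries the acetate through O4 and also the dimethylamide carbonyl group. C3 is the neighbouring methyl carbon and bears H3. O6 is the carbonyl oxygen of the acetate. H3-O6 forms, H3-C3 breaks, C5-O4 breaks. C3-C5 and C8-O4 rise to double bonds, and C8-O6 drops to a single bond. The reacting atoms form a ring of six atoms at the transition state.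

B: How did the forecaster get from there to a barrier?

A: The forecaster reasoned that the amide carbonyl group on C5 should disfavour positive character at that carbon, and that this should push the barrier up. It also thought that conjugation of the new alkene with that carbonyl group would help the products, and would help the transition state to a smaller degree. The forecaster judged that the main cost would be the cleavage of a carbon-hydrogen and a carbon-oxygen bond in a cyclic array that has no strong proton donor or acceptor. The barrier was expected to be high for that reason.

B: And the geometry?

A: The forecaster pictured H3 roughly midway between C3 and O6, and it expected the hydrogen to sit a little closer to the oxygen. It thought that the carbon-oxygen cleavage would run in front while the hydrogen transfer would stand about midway. From that balance the forecaster concluded that the transition state would be central.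

B: Then to the calculation. Where does H3 sit at the saddle point?

A: The optimised structure has H3-O6 measuring 1.34 Å at the transition state, against H3-O6 measuring 0.97 Å at the product end of the path. On that distance, the blind forecast of 1.22 Å for H3-O6 at the transition state is 0.12 Å shorter than the calculated value and counts as a hit.

B: And the bond that H3 leaves?

A: It starts with H3-C3 measuring 1.10 Å at the reactant end of the path, and the saddle point shows H3-C3 measuring 1.29 Å at the transition state. The forecast of 1.38 Å for H3-C3 is 0.09 Å longer than the calculated value and counts as a hit.

B: What of the bond from C5 to the acetate?

A: The calculation finds C5-O4 measuring 1.45 Å at the reactant end of the path and C5-O4 measuring 2.03 Å at the transition state. The ring atoms also show an angle H3-C3-C5-O4 of 0° at the transition state.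

B: How far have the bonds come in bond order? Say what is being counted.

A: A word on definitions: the bond orders are of Wiberg's kind, in the IAO basis and the charges are IAO charges, at B3LYP-D3(BJ)/def2-SVP. By that count H3-O6 has covered 41% of the way to its product bond order at the transition state, H3-C3 has covered 49% of the way to its product bond order, and C5-O4 has covered 63% of the way to its product bond order. On average the three forming and breaking bonds stand at 51% of their change in bond order. As for the course of the path, the path runs in one stage. On the place of the saddle point along it, the blind forecast that the transition state would be central holds: this is a central transition state.

B: How high is it, and by what convention?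

A: The convention is this: what follows is free energy (harmonic, 1 atm) at PBE0-D3(BJ)/def2-SVP on geometries from B3LYP-D3(BJ)/def2-SVP in the gas phase wherever nothing else is named, with each barrier counted from the minimum at the reactant end of the path. The two ends of the path are separated by a 9.7 kcal/mol reaction energy in free energy (harmonic, 1 atm) between the minima at the two ends of the path at PBE0-D3(BJ)/def2-SVP//B3LYP-D3(BJ)/def2-SVP in the gas phase. The climb comes out as a barrier in free energy (harmonic, 1 atm) above the minimum at the reactant end of the path at PBE0-D3(BJ)/def2-SVP//B3LYP-D3(BJ)/def2-SVP in the gas phase that comes to 41.9 kcal/mol. For this height, the blind forecast of 44.0 kcal/mol for the barrier in free energy (harmonic, 1 atm) above the minimum at the reactant end of the path at PBE0-D3(BJ)/def2-SVP//B3LYP-D3(BJ)/def2-SVP in the gas phase lies 2.1 kcal/mol over the calculated value.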